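Start with what sits on the reacting atoms in `C=[C:6](C)[NH2:7].N[CH:4]=[CH2:9]>>C=[C:6](C)[CH2:9][CH:4](N)[NH2:7]`. In the first molecule, a three-carbon alkene, C6 carries a methyl group, the amino nitrogen N7 and a double bond to a methylene end. In the second, a two-carbon alkene, C4 carries the other amino group and has its double bond to C9, a methylene end. Hydrogens on the reacting carbons, counted from the drawing: none on C6, one on C4, two on C9. The class of this step gathers steps that start from two molecules, drawn from a public data set and recomputed at one level, in each of which, as here, a carbon-carbon bond forms, a carbon-nitrogen bond forms, a carbon-nitrogen bond breaks and a carbon-carbon double bond becomes a single bond. Membership goes by the changing bonds and by which of them share an atom, not by what else the molecules bear; the largest member has 10 non-hydrogen atoms. Here the reacting atoms are C6, N7, C4 and C9, and at the saddle point they form a ring of four atoms. Each edge of that ring is a bond that changes. C6-N7 breaks and N7-C4 forms. C6-C9 forms as the new carbon-carbon bond, and C4-C9 drops to a single bond. The product `C=[C:6](C)[CH2:9][CH:4](N)[NH2:7]` has all five carbons in one branched skeleton, with C9 as a methylene link between C6 and C4. C6 now bears C9 in place of N7, and C4 bears two amino groups and one hydrogen. One level throughout, B3LYP-D3(BJ)/def2-SVP, geometries and harmonic frequencies included; 298.15 K, ideal gases at 1 atm each; in this class two molecules meet at the saddle point; each barrier is taken from the separated molecules. From electronic to Gibbs free energy a barrier adds three changes: zero-point energy, thermal enthalpy, and entropy times minus the temperature. For this step the calculation gives 58.7 kcal/mol in electronic energy and 71.9 kcal/mol in free energy: its correction is +13.2 kcal/mol. At the saddle point the two partners travel and tumble as one body; the free motion that is lost shows in the entropy term, +13.5 kcal/mol by itself. Counted over 210 of the class's steps, the correction has a median of +14.1 kcal/mol; the middle four fifths reach from +12.6 kcal/mol to +15.5 kcal/mol; the step told here lies inside that range. A margin of 1.5 kcal/mol around the electronic barrier plus 14.1 kcal/mol took in at least four in five of these steps: keep it for a further step. This step's own sum, 72.8 kcal/mol, misses the computed 71.9 kcal/mol by 0.9 kcal/mol: inside the margin.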